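The question: for the step `Cl[C:8]1=[CH:7]C[CH:5]=[CH:4]1.N#C[C:1]#[CH:2]>>N#C[C:1]1=[CH:2][C@@H:7]2C[C@H:5]1[CH:4]=[C:8]2Cl`, which bonds change between which atoms, and what barrier does the calculation give? As drawn, from left to right, this step is a Diels-Alder reaction with an alkyne as the dienophile.

The chlorine sits on C8, an inner carbon of the two ring double bonds in `Cl[C:8]1=[CH:7]C[CH:5]=[CH:4]1`, and C8 is bonded to C7, which bears one hydrogen. C4, the other inner carbon, bears one hydrogen and is bonded to C5, which also bears one hydrogen. A methylene group links C5 and C7 and closes the five-membered ring. As drawn, C7-C8 and C4-C5 are the double bonds, and C8-C4 is the single bond between them. In `N#C[C:1]#[CH:2]` a triple bond joins C1 and C2: C1 bears the cyano group, and C2 bears one hydrogen. Chlorine and the cyano group are the two substituents on the reacting atoms.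

The labels pair the ends. C7-C2 forms, joining the hydrogen-bearing alkyne carbon to the diene end that stands next to the chlorine-bearing carbon. C5-C1 forms, joining the cyano-bearing alkyne carbon to the other diene end. C7-C8 drops to a single bond, C4-C5 drops to a single bond, and C8-C4 rises to a double bond. The triple bond C2-C1 becomes a double bond. At the saddle point, C1, C2, C7, C8, C4 and C5 form a ring of six atoms.

The product `N#C[C:1]1=[CH:2][C@@H:7]2C[C@H:5]1[CH:4]=[C:8]2Cl` has a new six-membered ring, bridged by the methylene group between C5 and C7. Its two double bonds are C2-C1, with the cyano group on C1, and C8-C4, with the chlorine on C8.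

Electronic energies in the gas phase, barriers from the separated molecules; both levels on geometries from B3LYP-D3(BJ)/def2-SVP. 16.0 kcal/mol at M06-2X/def2-TZVP, 16.3 kcal/mol at ωB97M-V/def2-TZVP: this step's barrier moves by +0.3 kcal/mol between the two. In its class, 78 steps computed alike, the same change comes to +0.1 kcal/mol in the median and to between -0.5 kcal/mol and +0.7 kcal/mol in eight of ten: this step lies inside that span. The class's median move, +0.1 kcal/mol, is small: what counts on a next step of this class computed alike is the allowance: the barrier at M06-2X/def2-TZVP with the median added came within 0.6 kcal/mol of the barrier at ωB97M-V/def2-TZVP in eight of ten or more of these steps. Held against this step: the sum, 16.1 kcal/mol, lies 0.2 kcal/mol from the barrier at ωB97M-V/def2-TZVP, 16.3 kcal/mol: inside the allowance.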